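The bonds at stake in `c12c(C)c(CCO)c(C)c(c1C=C(C)[C:1]2=[CH2:8])O.C1CC[CH:3]CC1>>[C:1]1(C(C)=Cc2c(c(C)c(c(C)c12)CCO)O)[CH2:8][CH:3]1CCCCC1` are C8-C3 and C8-C1. C8-C3 forms, joining the methylene carbon C8 of the substrate to the radical carbon C3 of the cyclohexyl radical. C8-C1 turns into a single bond, and no bond is drawn as breaking. In kind, the step is an attack of a carbon radical at the methylene carbon of a vinyl arene. The substrate holds a five-membered ring fused to a benzene ring, which carries a hydroxyl group, two methyl groups and a hydroxyethyl group; the five-membered ring bears one further methyl group. C1 is a ring atom, bonded to an arene carbon and to the carbon that bears that methyl group. C8 carries two hydrogens and has C1 as its only carbon neighbour. C3 carries one hydrogen and sits between two ring methylene groups. In the drawn product, the radical centre stands on C1.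

How far apart are C8 and C3 at the saddle, and how much has C8-C1 stretched there? For the bond that loses its double-bond character, the calculation pairs a C8-C1 distance of 1.33 Å at the reactant end of the path with C8-C1 of length 1.35 Å in the transition structure. The new bond shows a C8-C3 distance of 2.45 Å at the transition state. Then come a C8-C3 distance of 1.55 Å at the product end and a C8-C1 distance of 1.49 Å in the path's last minimum.

How high does the barrier lie, and where does the step end in energy? The geometries and energies were obtained with a neural network potential, OrbMol v2. For the energies below, barriers count from the two partners' complex, as gas-phase electronic energy. The addition has a barrier of 5.5 kcal/mol. Its balance is a -32.7 kcal/mol reaction energy from the first minimum to the last. The barrier counts from a single conformer and arrangement of the partners, and a lower one may exist. The potential was trained to match ωB97M-V in def2-TZVPD.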